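A: How high is the barrier for this step?

B: Take the drawing first, the whole step from aldehyde to alcohol: `C[C@@H]1Cn2c(nc([N+](=O)[O-])c2-c2ccc([CH:1]=[O:3])cc2)O1.[RuH:5]<-1<-2<-3<-4<-5<-6([O]CC[NH:6]6C)<-[cH]6[cH]1[cH]5[cH]4[cH]3[cH]26>>C[C@@H]1Cn2c(nc([N+](=O)[O-])c2-c2ccc([CH2:1][OH:3])cc2)O1.[Ru:5]<-1<-2<-3<-4<-56(<-[cH]7[cH]1[cH]2[cH]5[cH]3[cH]74)[O]CC[N:6]6C`. Behind both energies and geometries stands the neural network potential OrbMol v2.

A: What sits on the metal?

B: In the starting complex Ru5 holds benzene and an amino alkoxide. H5 is bonded to Ru5, and N6, which carries a methyl group, holds H6.

A: And what is the other partner?

B: An aldehyde. C1 bears O3 and sits on a benzene ring, and that ring carries a fused heterocycle with a nitro group and a methyl group. The step is the reduction of a carbonyl group by a ruthenium hydride and the amine bound beside it.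

A: Which bonds change?

B: As the drawing has it, C1-H5 and O3-H6 form, and Ru5-H5 and N6-H6 break.

A: What did the forecaster make of this?

B: The forecaster was given the structures, the type of step, the method and a remark on the start, but no number. The forecaster judged that the hydride on ruthenium and the acidic amine hydrogen stood side by side, ready for outer-sphere delivery to the aldehyde, and that the strongly donating alkoxide made H5 quite hydridic. It reasoned that the unhindered aldehyde, its aryl ring made mildly electron-poor by the nitro-bearing heterocycle, offered a good acceptor at C1. It expected the contact between H6 and O3 to organise the start and to tighten as charge built on O3, and it counted on an edge-to-face contact between the rings at the transition state, and from these it judged the barrier low. It expected a concerted but asynchronous transfer, with the hydride moving first and H6 following, through an early to middling saddle point where the new carbon-hydrogen distance stayed long and the metal-hydrogen bond was only modestly stretched. It weighed the new carbon-hydrogen and oxygen-hydrogen bonds against the lost carbonyl pi bond and an electron-short metal, partly rescued by donation from nitrogen. It also reasoned that the alcohol stayed hydrogen-bonded to N6 and that the strained amido fragment offset the gain from reducing the aldehyde, and it settled on a nearly thermoneutral, slightly downhill step.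

A: What did the calculation find for the two minima?

B: At the start and at the end the two drawn molecules lie together as one complex. In the arrangement computed, the aromatic ring on C1 faces the ring ligand of Ru5. No bond lengths are given for the start and the end, as too few were checked.

A: And what does the saddle point look like?

B: The hydride still bridges metal and carbon at the transition state, nearer to carbon, while the proton is on the move. C1-H5 reads 1.21 Å at the saddle point, and at the transition state Ru5-H5 is 1.99 Å. O3-H6 is 1.38 Å at the saddle, and at the saddle point N6-H6 measures 1.14 Å. O3-C1 is 1.32 Å in the transition state, and Ru5-N6 stands at 2.11 Å at the transition state. The angle Ru5-H5-C1 is 146° in the transition state, and at the saddle point the angle N6-H6-O3 comes to 171°.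

A: How did the forecast of those two hydride distances fare?

B: The guess of 1.60 Å for C1-H5 in the transition structure proved 0.39 Å too long, and the guess for Ru5-H5 at the saddle point, 1.70 Å, came out 0.29 Å too short. OrbMol v2 was fitted to ωB97M-V/def2-TZVPD, and a small network taught at this level on similar steps corrected the electronic energies.

A: Then what is the barrier I asked about?

B: Counting starts at the first minimum, in gas-phase electronic energy. The step takes a climb of 10.8 kcal/mol to the saddle point. One conformer and arrangement of the partners was followed, and a lower one is not ruled out. For the barrier the forecast came to 6.0 kcal/mol, 4.8 kcal/mol too low.

A: And how does the energy of the whole step come out?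

B: The second minimum sits 3.0 kcal/mol below the first. For end minus start the forecast came to -2.0 kcal/mol, 1.0 kcal/mol too high.

A: What stays open?

B: Electronic energies hold no zero-point energy, while a hydrogen moves in this step. The path runs through to the alcohol, and it is less sure that no ion pair, with the hydride alone moved, lies on the way behind a saddle point of its own. The earlier and later steps of the cycle were not calculated.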